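`C[N:9]=[N+:1]=[N-:2].COC(=O)[C:7](NC(C)=O)=[CH2:6]`

Let me read the two molecules as drawn. The azide carries a methyl group on N9. N1 stands in the middle of the chain and bears the formal plus charge. N2 sits at the free end of the chain and bears the formal minus charge. Now the alkene. C6 is a plain methylene end, with two hydrogens on it. C7 is the substituted end. It carries two groups: an ester group, bonded through its carbonyl carbon, and an amide group, bonded through its nitrogen. So both groups sit on C7, and C6 has neither.

I write the step down: `C[N:9]=[N+:1]=[N-:2].COC(=O)[C:7](NC(C)=O)=[CH2:6]>>COC(=O)[C@@:7]1(NC(C)=O)[N:2]=[N:1][N:9](C)[CH2:6]1`. As drawn, from left to right, this step is a 1,3-dipolar cycloaddition of an azide to an alkene.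

I read the bonds off the drawing. N9-C6 forms. N2-C7 forms. Each new bond joins one end of the azide chain to one end of the alkene. C6-C7 drops to a single bond. N9-N1 drops to a single bond. The methyl group stays on N9, and the ester and amide groups stay on C7. The product as drawn has a five-membered ring. Its atoms run C7, N2, N1, N9, C6. In the product C7 bears four different neighbours: N2, C6, the ester carbon and the amide nitrogen.

That is all the drawing gives me. Now I need energies and bond orders, and I fix their terms once. The level is B3LYP-D3(BJ)/def2-SVP in the gas phase and the energies are given in electronic energy, unless something else is named; a barrier is counted from the complex of the two partners. Bond orders are Wiberg bond orders in the IAO basis.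

I watch two pairs of atoms: N9 with C6, and N2 with C7. In the calculation, 4% into the stretch of the path in which the bonds change, the electronic energy at B3LYP-D3(BJ)/def2-SVP in the gas phase stands at 8.4 kcal/mol above the complex of the two partners; N9-C6 is 2.41 Å long (bond order 0.09), N2-C7 is 2.67 Å long (0.04).

Where does the transition state lie? The transition state lies at 39% of the stretch of the path in which the bonds change. Judged by how far the bond changes have come, the transition state is early.

How long are N9-C6 and N2-C7 at that point? 39% into the stretch of the path in which the bonds change, the electronic energy at B3LYP-D3(BJ)/def2-SVP in the gas phase stands at 17.5 kcal/mol above the complex of the two partners; N9-C6 is 1.98 Å long (bond order 0.43), N2-C7 is 2.34 Å long (0.25).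

How high is the barrier? The calculation gives a 17.5 kcal/mol barrier in electronic energy above the complex of the two partners at B3LYP-D3(BJ)/def2-SVP in the gas phase. Beside it stands a 20.8 kcal/mol barrier in electronic energy above the complex of the two partners at ωB97M-V/def2-TZVP//B3LYP-D3(BJ)/def2-SVP in the gas phase. The path has a single stage.

I check N9-C6 and N2-C7 once more. 97% into the stretch of the path in which the bonds change, the electronic energy at B3LYP-D3(BJ)/def2-SVP in the gas phase stands at 9.8 kcal/mol below the complex of the two partners; N9-C6 is 1.48 Å long (bond order 0.95), N2-C7 is 1.67 Å long (0.82). At 97% of that stretch the path is not yet at its end: the energy there lies 5.7 kcal/mol above the minimum at the product end of the path. The calculation gives a reaction energy of -15.5 kcal/mol in electronic energy between the minima at the two ends of the path at B3LYP-D3(BJ)/def2-SVP in the gas phase.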